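In `[Cl:2][C:5][Cl:4].C[C:3]#[C:1]C=O>>C[C:3]1=[C:1](C=O)[C@@:5]1([Cl:2])[Cl:4]`, two chlorine atoms sit on the carbene carbon C5, and the two ends of the alkyne each bear one group: a methyl group on C3 and a formyl group on C1. The step drawn here, read from left to right, is an addition of a singlet carbene to an alkyne (a cyclopropene forms). One partner, `[Cl:2][C:5][Cl:4]`, is dichlorocarbene: C5 carries two single bonds, to Cl2 and to Cl4, and these two chlorine atoms are its only substituents. The other partner, `C[C:3]#[C:1]C=O`, is a chain of four carbon atoms with the triple bond C3-C1 at its centre. The formyl carbon is bonded to C1 and carries a double bond to oxygen and a hydrogen atom; it stands outside the set of reacting atoms, as does the methyl carbon on C3. C3 and C1 differ as drawn in what they bear: one an alkyl group, the other a carbonyl group. Neither partner carries a formal charge. Between these two molecules two bonds form, C5-C3 and C5-C1, both running from the one carbon C5 to the two ends of the triple bond. C3-C1 drops to a double bond in the same step. All atoms of both partners stand in the single product, `C[C:3]1=[C:1](C=O)[C:5]1([Cl:2])[Cl:4]`. New in it is a three-membered ring of C1, C3 and C5: C3 bears the methyl group, C1 the formyl group, and C5, now bonded to both, bears Cl2 and Cl4. Both barriers are electronic energies in the gas phase, counted from the complex of the two partners, on geometries from B3LYP-D3(BJ)/def2-SVP. At B3LYP-D3(BJ)/def2-SVP the saddle point lies 3.4 kcal/mol below the separated molecules and above the complex to which they first bind, 6.0 kcal/mol below them: the barriers here count from that complex. Keep basis-set superposition in mind: with a double-zeta basis, partners that sit close use each other's basis functions, so the complex and the saddle point both come out a few kcal/mol too low relative to the separated molecules. 2.6 kcal/mol at B3LYP-D3(BJ)/def2-SVP, 5.6 kcal/mol at ωB97M-V/def2-TZVP: this step's barrier moves by +3.0 kcal/mol between the two. Among the 111 steps of its class computed alike the median move is +3.5 kcal/mol; between +2.4 kcal/mol and +5.5 kcal/mol lie eight of ten: this step lies inside that span. For a next step of this class computed alike: add the class's median to the barrier at B3LYP-D3(BJ)/def2-SVP and allow for 2.0 kcal/mol: in eight of ten or more of these steps the sum lay that near the barrier at ωB97M-V/def2-TZVP. This step's own sum, 6.1 kcal/mol, misses its barrier at ωB97M-V/def2-TZVP by 0.5 kcal/mol: within the allowance; without the median added the miss is 3.0 kcal/mol; this step is one of the 111 steps counted.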